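`[N-:4]=[N+:2]=[O:6].C1CC1[CH:3]=[CH2:9]>>C1CC1[C@@H:3]1[O:6][N:2]=[N:4][CH2:9]1`

`[N-:4]=[N+:2]=[O:6].CC(C)(C)OC(=O)[CH:3]=[CH2:9]>>CC(C)(C)OC(=O)[C@H:3]1[O:6][N:2]=[N:4][CH2:9]1`

One class holds both reactions shown: taken from left to right as drawn, either one is a 1,3-dipolar cycloaddition of nitrous oxide to an alkene.

One change separates the two structures: a cyclopropyl group on C3 in the cyclopropyl member, a tert-butoxycarbonyl group on C3 in the tert-butoxycarbonyl member. The tert-butoxycarbonyl group is joined through its carbonyl carbon, the cyclopropyl group through a ring carbon. Left-hand side, both members: two separate molecules. One is nitrous oxide, the chain N4, N2, O6, with a formal negative charge on N4 and a formal positive charge on N2. The other is the alkene, C3 doubly bonded to C9, where C9 is a methylene end and C3 bears the varied group and one hydrogen. Right-hand side, both members: one molecule with a ring of five atoms, C3, O6, N2, N4 and C9. New on the right: O6-C3 and N4-C9, so two bonds form. Gone from the drawing: the double bond C3-C9 drops to a single bond, and the double bond O6-N2 drops to a single bond. The formal charges are gone as well. The varied group sits on C3 on each side, directly on an atom whose bonds change; on the right-hand side that atom is the ring carbon bearing O6.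

One definition serves both members: right-hand side less left-hand side, taken between the separate, relaxed molecules of the two sides; the four numbers rest on the structures optimised at B3LYP-D3(BJ)/def2-SVP; gas phase and electronic energy are common to the four reaction energies; which member has the lower, that is the more negative, reaction energy is said only for differences above 1.0 kcal/mol.

At B3LYP-D3(BJ)/def2-SVP the reaction energy of the cyclopropyl member is -8.5 kcal/mol and that of the tert-butoxycarbonyl member -4.5 kcal/mol; the cyclopropyl member's reaction energy is the lower of the two, by 4.0 kcal/mol.

The cyclopropyl member has a reaction energy of -12.9 kcal/mol at ωB97M-V/def2-TZVP, the tert-butoxycarbonyl member one of -9.2 kcal/mol; the two differ by 3.7 kcal/mol, with the cyclopropyl member the lower.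

On paper, the tert-butoxycarbonyl member's reaction forwards and the cyclopropyl member's backwards add up to an exchange, whose energy is the tert-butoxycarbonyl member's reaction energy less the cyclopropyl member's.

On going from B3LYP-D3(BJ)/def2-SVP to ωB97M-V/def2-TZVP the reaction energy of the cyclopropyl member shifts by -4.4 kcal/mol, the one of the tert-butoxycarbonyl member by -4.7 kcal/mol; the difference was +4.0 kcal/mol and becomes +3.7 kcal/mol: a change of 0.3 kcal/mol.

From 216 reactions of this class 245 pairs were formed and counted: by size, reaction energies shift by 4.7 kcal/mol in the median and differences change by 0.6 kcal/mol; eight in ten differences change by no more than 1.0 kcal/mol; a lower member can be named at B3LYP-D3(BJ)/def2-SVP in 179 pairs: at ωB97M-V/def2-TZVP the same member is lower in 163, the other in none, and the call is too close in 16; the pairs counted for the class include this pair.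

In the case of one more pair from this class, take the difference at ωB97M-V/def2-TZVP to be its value at B3LYP-D3(BJ)/def2-SVP: within 1.0 kcal/mol of that value eight times out of ten; the ranking is kept in 163 of 179 ranked pairs; for a single reaction energy the median shift is 4.7 kcal/mol: at least twice a difference's 0.6 kcal/mol; the counts compare one setting with the other and give no verdict on either level.

This pair: a change of 0.3 kcal/mol in the difference, within the 1.0 kcal/mol that covers eight pairs in ten; the cyclopropyl member stays the lower member, at B3LYP-D3(BJ)/def2-SVP and at ωB97M-V/def2-TZVP.

How often such an estimate holds was counted on some computed cases of the class; for further cases it may hold less often.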